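How high is the barrier of this step, when a single saddle point can be quoted with several different numbers?

Let us begin with the groups on the reacting atoms in `COC(=O)[C@:3]12[C@@H](C=O)[C@H](C)[C@H:7]([CH:2]=[CH:4]1)[O:1][C:6]2=O>>COC(=O)[C:3]1=[CH:4][CH:2]=[CH:7][C@@H](C)[C@@H]1C=O.O=[C:6]=[O:1]`. C3 carries the ester group and is bonded to C4 and C6, and the ring carbon beside it bears the aldehyde group. C7 carries O1, and the ring carbon beside it bears the methyl group. C6 is bonded to O1 and holds a carbonyl oxygen. C2 and C4 are joined by the ring double bond. C3-C6 and C7-O1 break, and C6 leaves with its two oxygens as carbon dioxide. C3-C4 and C2-C7 each rise to a double bond, and C4-C2 drops to a single bond. O1-C6 gains double-bond character.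

As drawn, from left to right, this step is a retro-Diels-Alder loss of carbon dioxide from the bicyclic adduct of a 2-pyrone and an alkene.

The forecaster pictured a cyclic transition state with both bonds stretching at once. It reasoned that the ester group on C3 would ease the barrier by conjugating with the new double bond. The forecaster reasoned that carbon dioxide and a conjugated diene carrying the ester should make the step clearly downhill in electronic energy.

Now for the barrier itself. Energies are given in electronic energy at ωB97M-V/def2-TZVP//B3LYP-D3(BJ)/def2-SVP in the gas phase, unless something else is named, and a barrier is counted from the reactant at its lowest located minimum. The calculation finds a barrier in electronic energy above the reactant at its lowest located minimum at ωB97M-V/def2-TZVP//B3LYP-D3(BJ)/def2-SVP in the gas phase that comes to 36.5 kcal/mol. The blind forecast of 31.0 kcal/mol for the barrier in electronic energy above the reactant at its lowest located minimum at ωB97M-V/def2-TZVP//B3LYP-D3(BJ)/def2-SVP in the gas phase was 5.5 kcal/mol too low.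

Let us take the kinds of energy one at a time. With zero-point energy, the saddle point shows a barrier in electronic energy with zero-point energy above the reactant at its lowest located minimum at ωB97M-V/def2-TZVP//B3LYP-D3(BJ)/def2-SVP in the gas phase that comes to 34.1 kcal/mol. Enthalpy brings a barrier in enthalpy above the reactant at its lowest located minimum at ωB97M-V/def2-TZVP//B3LYP-D3(BJ)/def2-SVP in the gas phase that comes to 34.5 kcal/mol. Turning to harmonic free energy, we reach a barrier in free energy (harmonic, 1 atm) above the reactant at its lowest located minimum at ωB97M-V/def2-TZVP//B3LYP-D3(BJ)/def2-SVP in the gas phase that comes to 33.4 kcal/mol. Changing the standard state leaves us with a barrier in free energy (harmonic, 1 M) above the reactant at its lowest located minimum at ωB97M-V/def2-TZVP//B3LYP-D3(BJ)/def2-SVP in the gas phase that comes to 33.4 kcal/mol.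

The treatment of low modes after Grimme gives each vibration an entropy between that of a harmonic oscillator and that of a free rotor, closer to the rotor the softer the vibration, while zero-point energy and enthalpy stay harmonic. That treatment leads to a barrier in free energy (low modes after Grimme, 1 atm) above the reactant at its lowest located minimum at ωB97M-V/def2-TZVP//B3LYP-D3(BJ)/def2-SVP in the gas phase that comes to 33.6 kcal/mol, and the other standard state to a barrier in free energy (low modes after Grimme, 1 M) above the reactant at its lowest located minimum at ωB97M-V/def2-TZVP//B3LYP-D3(BJ)/def2-SVP in the gas phase that comes to 33.6 kcal/mol.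

All of these share one zero. The minimum at the reactant end of the path offers a second starting point, which brings a barrier in electronic energy above the minimum at the reactant end of the path at ωB97M-V/def2-TZVP//B3LYP-D3(BJ)/def2-SVP in the gas phase that comes to 35.4 kcal/mol.

Now for where the step leads. The path ends with a -16.3 kcal/mol reaction energy in electronic energy between the minima at the two ends of the path at B3LYP-D3(BJ)/def2-SVP in the gas phase. It also carries a -12.2 kcal/mol reaction energy in electronic energy between the minima at the two ends of the path at ωB97M-V/def2-TZVP//B3LYP-D3(BJ)/def2-SVP in the gas phase. The separated products show a -8.2 kcal/mol reaction energy in electronic energy between the separate, relaxed molecules of the two sides at ωB97M-V/def2-TZVP//B3LYP-D3(BJ)/def2-SVP in the gas phase. The blind forecast of -14.0 kcal/mol for the reaction energy in electronic energy between the separate, relaxed molecules of the two sides at ωB97M-V/def2-TZVP//B3LYP-D3(BJ)/def2-SVP in the gas phase was 5.8 kcal/mol too low.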